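A: The forecaster could see the structures, the bonds that change, the level, the medium and the question put to it. It could see no number from the calculation.

B: Which step was it shown?

A: This one: `CCC(=O)C[c:1]1[n:7][n:2][n:5](C)[n:6]1>>CCC(=O)C[C:1]#[N+:6][N-:5]C.[N:7]#[N:2]`.

B: What kind of step is that?

A: The step drawn here, read from left to right, is a loss of dinitrogen from a 2,5-disubstituted tetrazole to a nitrile imine.

B: Walk me round the drawn structures.

A: The reactant holds a five-membered ring. Going round it, the atoms are C1, N7, N2, N5 and N6. C1 carries the side chain with the ketone, and N5 carries the methyl group. C1-N7 and N5-N2 break, so N7 and N2 leave as dinitrogen. What remains has C1 drawn triply bonded to N6, with a positive formal charge on N6 and a negative one on N5.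

B: How did the forecaster reason from there?

A: The forecaster reasoned that the step must pay for destroying the ring and for making a high-energy dipole. It argued that dinitrogen would be the only compensation. The forecaster judged that the ketone could offer only weak inductive help and that the methyl group would be a plain alkyl group.

B: And the barrier and the transition state?

A: It guessed a barrier from those costs, and it expected the transition state to sit late, resembling the separating fragments.

B: What about the two breaking bonds?

A: The forecaster mistook C1-N7 for the weaker ring bond, though the N-N bond is normally the weaker of the two, and reasoned that C1-N7 would stretch the furthest, since its cleavage would let C1 build triple-bond character toward N6. It expected N5-N2 to stretch less, since breaking that bond would need the triple bond of dinitrogen to be nearly formed.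

B: Now the calculation. What does the whole step cost?

A: Unless something else is named, an energy here is an electronic energy at ωB97M-V/def2-TZVP on geometries from B3LYP-D3(BJ)/def2-SVP in the gas phase, and a barrier is counted from the reactant at its lowest located minimum. The calculation assigns the step a 28.4 kcal/mol reaction energy in electronic energy between the separate, relaxed molecules of the two sides at ωB97M-V/def2-TZVP//B3LYP-D3(BJ)/def2-SVP in the gas phase.

B: And the climb to the saddle point?

A: In the calculation, the barrier in electronic energy above the reactant at its lowest located minimum in the gas phase, always with the saddle point and the minima on both sides as optimised at B3LYP-D3(BJ)/def2-SVP, comes to 44.2 kcal/mol at B3LYP-D3(BJ)/def2-SVP, 43.0 kcal/mol at B3LYP-D3(BJ)/6-31G(d), 50.3 kcal/mol at M06-2X/6-311+G(d,p), 50.8 kcal/mol at M06-2X/def2-TZVP and 51.5 kcal/mol at ωB97M-V/def2-TZVP. The blind forecast of 42.0 kcal/mol for the barrier in electronic energy above the reactant at its lowest located minimum at ωB97M-V/def2-TZVP//B3LYP-D3(BJ)/def2-SVP in the gas phase came out 9.5 kcal/mol too low.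

B: What does the path look like?

A: The path runs in one stage.

B: Take C1-N7.

A: The path opens with C1-N7 measuring 1.36 Å at the reactant end of the path, and then comes C1-N7 measuring 1.81 Å at the transition state. The forecast of 2.10 Å for C1-N7 came out 0.29 Å too long.

B: And N5-N2?

A: Here the optimised structures give N5-N2 measuring 1.32 Å at the reactant end of the path, and then N5-N2 measuring 2.15 Å at the transition state. The forecast of 1.90 Å for N5-N2 came out 0.25 Å too short.

B: How does the electron count look along the way?

A: The charges are IAO charges and the bond orders are of Wiberg's kind, in the IAO basis, at B3LYP-D3(BJ)/def2-SVP. The path pairs N5 with a charge of 0.15 e at the reactant end of the path with N5 with a charge of -0.18 e at the transition state. For the carbon, it pairs C1 with a charge of 0.17 e at the reactant end of the path with C1 with a charge of 0.08 e at the transition state.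

B: How far have the bonds come at the saddle point?

A: The breaking bonds stand at a bond order of 0.52 for C1-N7 and a bond order of 0.34 for N5-N2. The other two bonds stand at a bond order of 1.87 for C1-N6 and a bond order of 2.51 for N2-N7. Along the path, C1-N7 has covered 62% of the way to its product bond order, and N5-N2 has covered 74% of the way to its product bond order. The two breaking bonds have made 68% of their change in bond order on average. The calculation also yields a synchronicity of 0.91 at the transition state.

B: So where does the transition state sit?

A: The blind forecast that the transition state would be late holds: the transition state is late.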